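`COC(=O)Oc1ccc([C:3]#[N+:2][S-:4])cc1.Cl[C:1]#[CH:7]`

What becomes of the bonds C3-C1, S4-C7, C3-N2 and C1-C7 in `COC(=O)Oc1ccc([C:3]#[N+:2][S-:4])cc1.Cl[C:1]#[CH:7]>>COC(=O)Oc1ccc(-[c:3]2[n:2][s:4][cH:7][c:1]2Cl)cc1`, and how high is the barrier of this step?

The step drawn here, read from left to right, is a 1,3-dipolar cycloaddition of a nitrile sulfide to an alkyne.

Two bonds have to be made, C3-C1 and S4-C7, and no bond breaks outright. C3-N2 and C1-C7, both drawn as triple bonds in the reactants, drop in order and stay as bonds of the product.

The nitrile sulfide `COC(=O)Oc1ccc([C:3]#[N+:2][S-:4])cc1` has a chain of three heavy atoms, C3, N2 and S4, with a triple bond from C3 to N2, a positive formal charge on N2 and a negative formal charge on S4. C3 carries a benzene ring. Para to that link, the ring carries a methyl carbonate group: a ring-bound oxygen, then a carbonyl carbon, then a methoxy oxygen. The benzene ring bears only these two substituents, and none of its bonds is among those that change.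

The alkyne `[CH:7]#[C:1]Cl` is chloroacetylene: C1 carries the chlorine atom and C7 carries the hydrogen atom. Its two ends differ, and the pairing as drawn joins the chlorine end to the aryl end of the nitrile sulfide and the hydrogen end to the sulfur.

New in the product `COC(=O)Oc1ccc(-[c:3]2[n:2][s:4][cH:7][c:1]2Cl)cc1` is a five-membered ring of C3, N2, S4, C7 and C1. C3 now bears the aryl group, C1 the chlorine atom and C7 the hydrogen atom, while N2 and S4 carry no substituent and the formal charges are gone.

The geometries come from B3LYP-D3(BJ)/def2-SVP; the barriers, electronic energies in the gas phase, count from the separated molecules. -2.2 kcal/mol: by so much this step's barrier moves from M06-2X/def2-TZVP, 14.5 kcal/mol, to ωB97M-V/def2-TZVP, 12.3 kcal/mol. That move has a median of -1.8 kcal/mol in its class (298 steps computed alike) and runs from -2.5 kcal/mol to -1.2 kcal/mol in eight of ten: this step lies inside that span. For a next step of this class computed alike: add the class's median to the barrier at M06-2X/def2-TZVP and allow for 0.7 kcal/mol: so near the sum came to the barrier at ωB97M-V/def2-TZVP in eight of ten or more of these steps. For this step too the sum came within the allowance: 12.7 kcal/mol, 0.4 kcal/mol from its barrier at ωB97M-V/def2-TZVP.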